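`CC(C)(C)[C:2]([CH:8]=[CH2:9])=[CH2:3].N#C[C:4]#[CH:1]>>CC(C)(C)[C:2]1=[CH:8][CH2:9][CH:1]=[C:4](C#N)[CH2:3]1`

`c1ccc([C:2]([CH:8]=[CH2:9])=[CH2:3])cc1.N#C[C:4]#[CH:1]>>N#C[C:4]1=[CH:1][CH2:9][CH:8]=[C:2](c2ccccc2)[CH2:3]1`

The two reactions drawn here belong to one class: read from left to right, each is a Diels-Alder reaction with an alkyne as the dienophile.

The single change between the two structures is the group on C2: the tert-butyl member carries a tert-butyl group there, a central carbon bearing three methyl groups, and the phenyl member carries a phenyl ring, joined through one of its carbons. Everything else is common to the two reactions. Each diene is a chain of four carbons, C3, C2, C8 and C9, with C2-C3 and C9-C8 drawn as double bonds. The alkyne is the same in both, with a triple bond C1-C4, a hydrogen on C1 and a cyano group on C4. Two bonds form: C9-C1 and C3-C4. No bond breaks outright. C2-C3 and C9-C8 each drop to a single bond, C8-C2 rises to a double bond, and C1-C4 drops to a double bond. The changed group stands on C2, an inner carbon of the diene: C2 takes no new partner, and it is next to C3, which takes a new bond. The cyano group stands on C4, the other end of that new bond. Each product is a six-membered ring, running C2, C8, C9, C1, C4, C3, with methylene carbons at C3 and C9.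

No structure is optimised anew in the solvent model: the geometries are the gas-phase ones; a barrier means, for both members, the height above the separated molecules; the barriers are given in electronic energy, all of them at B3LYP-D3(BJ)/def2-SVP; gaps of 1.0 kcal/mol or less are left uncalled.

In the gas phase the calculation gives 9.6 kcal/mol for the tert-butyl member and 12.2 kcal/mol for the phenyl member: the two lie 2.6 kcal/mol apart, and the tert-butyl member has the lower barrier.

In a conductor-like polarizable continuum model of acetonitrile, the tert-butyl member has a barrier of 8.9 kcal/mol and the phenyl member one of 11.1 kcal/mol; the gap is 2.2 kcal/mol, and the lower barrier is the tert-butyl member's.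

Between the gas phase and the conductor-like model of acetonitrile the two barriers move by -0.7 kcal/mol (the tert-butyl member) and -1.1 kcal/mol (the phenyl member); the phenyl member's barrier less the tert-butyl member's makes a gap of +2.6 kcal/mol before the change and of +2.2 kcal/mol after, a move of 0.4 kcal/mol.

Among 89 counted pairs that 121 reactions of the class form, the same change of medium moves a barrier by 0.9 kcal/mol in the median and a pair's gap by 0.4 kcal/mol, sizes without sign; eight of ten gaps move by 0.9 kcal/mol or less; 55 of the pairs have a gap that is called in the gas phase: in the conductor-like model of acetonitrile the order is kept in 51 of these, turned round in none and too close to call in 4; the count takes in this pair too.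

Where a further pair of the class comes in, the gap in the gas phase stands for the gap in the conductor-like model of acetonitrile, give or take 0.9 kcal/mol in eight cases of ten; the barriers themselves move at least twice as far: 0.9 kcal/mol in the median against 0.4 kcal/mol; what is counted is what the change of medium does to a pair's gap, not the error of the continuum model.

For this pair the gap's move is 0.4 kcal/mol: within the 0.9 kcal/mol that covers eight cases of ten; and the order stands: the lower barrier is the tert-butyl member's in the gas phase and in the conductor-like model of acetonitrile.

How often such an estimate holds was counted on some computed cases of the class; for further cases it may hold less often.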